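The forecaster's first thought goes to this drawing: `c12c([nH]cc1)cc[c:7](c2[C@@H](N1CCCCC1)c1ccc(cc1)F)[O-:2].C[CH2:5][Br:1]>>c1c[nH]c2cc[c:7](c([C@@H](N3CCCCC3)c3ccc(F)cc3)c12)[O:2][CH2:5]C.[Br-:1]`. As drawn, the step is an SN2 attack on an alkyl halide by an aryloxide. The forecaster thought that a bare oxide would normally react very easily. The negative charge of the substrate stands on O2, which is bonded to the ring carbon C7. The ring carbon next to C7 bears a carbon that carries a fluorophenyl ring and the nitrogen of a piperidine ring. In the bromoethane, C5 is the methylene carbon, bonded to Br1 and to a methyl group. As drawn, O2-C5 forms and C5-Br1 breaks, and the products are an ether and bromide.

The forecaster reasoned that the charge on O2 would spread into the ring and the fused indole system. It judged that this would make the oxygen a softer and weaker nucleophile than an alkoxide. The forecaster expected the methyl group on C5 to hinder the attack somewhat. It assumed that the group beside O2 would hinder the oxygen further. The forecaster argued that hydrogens of the bromoethane would nestle against the oxide, and that this would slightly raise the barrier. The forecaster concluded that these effects should be weighed into one figure for the barrier. For the bonds, the forecaster reasoned that a strong carbon-oxygen bond would form and that bromide would be a good leaving ion. That should put the transition state somewhat toward the reactants. The forecaster thought that the oxide would need to come fairly close before bromide left. It pictured C5-Br1 stretched and O2-C5 long at the transition state.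

The source of both geometries and energies is OrbMol v2, a neural network potential. The zero is the complex of the two partners, with gas-phase electronic energy, unless noted. How high is the barrier? For this step the computation finds a 13.3 kcal/mol barrier. The blind forecast of 16.0 kcal/mol for the barrier lay 2.7 kcal/mol too high. The barrier rests on a single initial conformer.

Charges and Wiberg bond orders stem from GFN2-xTB. The optimised structure of the saddle point has an angle O2-C5-Br1 of 167° in the transition state. The substrate has given up charge at the transition state, and the bromoethane has taken up charge at the saddle point. The two reacting bonds show an O2-C5 bond order of 0.32 at the transition state and a C5-Br1 bond order of 0.52. The oxygen's bond to its ring shows an O2-C7 bond order of 1.30.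

Now the lengths. The reactants have C5-Br1 at 1.98 Å at the path's start, and the saddle point has a C5-Br1 length of 2.42 Å in the transition structure. The forecast of 2.33 Å for C5-Br1 ended up 0.09 Å too short. The new bond appears with O2-C5 of length 2.08 Å at the saddle point, set beside an O2-C5 distance of 1.43 Å at the path's product end. The blind guess of 2.00 Å for O2-C5 at the saddle turned out 0.08 Å too short. The potential mimics ωB97M-V/def2-TZVPD.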